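`[Ru:3]<-1([Cl:5])(=[CH:1]c2ccc(F)cc2)([Cl:2])(<-[CH2:4]=[CH:6]1COc1ccc(cc1)C(=O)Nc1cccc(n1)C)<-[C]1N(C(C)=C(N1C)C)C`

Next to the metal sit the benzylidene carbon C1, which carries a para-fluorophenyl ring, and the alkene carbons C4 and C6, of which C6 carries an ether arm, in the step from a ruthenium benzylidene alkene complex to a ruthenacyclobutane, `[Ru:3]<-1([Cl:5])(=[CH:1]c2ccc(F)cc2)([Cl:2])(<-[CH2:4]=[CH:6]1COc1ccc(cc1)C(=O)Nc1cccc(n1)C)<-[C]1N(C(C)=C(N1C)C)C>>[Ru:3]1([C@@H:6]([CH2:4][C@H:1]1c1ccc(cc1)F)COc1ccc(cc1)C(=O)Nc1nc(ccc1)C)(<-[C]1N(C(C)=C(C)N1C)C)([Cl:2])[Cl:5]`. At the start Ru3 holds a tetramethyl imidazolylidene carbene and two chloride ligands. The arm runs from C6 through a methylene and an ether oxygen to a benzene ring, whose para position carries an amide, and the amide nitrogen bears a methylpyridine ring. What happens here is the closure of a four-membered ring from a ruthenium carbene and a bound alkene. As drawn, C1-C4 forms; the side-on hold of the alkene gives way to a bond from C6 to Ru3. In the ring at the end, C1 carries the fluorophenyl group, C6 carries the arm, and C4 is the methylene between them. It is not drawn, but at the end C4 is in contact with Ru3. Energies and coordinates were computed with OrbMol v2, a neural network potential; OrbMol v2 imitates ωB97M-V/def2-TZVPD, and a small network taught at this level on similar steps corrected geometries and energies alike. All three points were computed with paired spins, as a singlet.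

The forecaster saw the structures, the type of step, the method and a remark on the start, and no number. The forecaster reasoned that the strongly donating imidazolylidene, placed opposite the bound alkene, pushed electron density into the metal and favoured the formally higher-oxidation-state ring, in which the metal holds a pair of carbon sigma bonds. The chlorides were taken to move towards opposite sides of the metal, leaving a compact, fairly stable metallacycle. For the unsubstituted parent system, this picture suggested a low barrier and a step close to thermoneutral. The substituents then added some cost: closure gave up conjugation between C1 and the fluorophenyl ring, with the para fluorine counting for little, and C6 became a secondary alkyl on the metal, its arm adding crowding near the carbene ligand and the chlorides. In favour, the new bond formed at the unhindered terminal carbon C4, which kept the ring substituents apart on the carbons flanking C4, while the remote amide and pyridine part was allowed only slightly differing dispersion contacts. The forecaster judged that the lost benzylidene conjugation roughly offset the gain from the new sigma bond, leaving the ring slightly downhill, and that such a step placed the saddle point roughly midway, with C1-C4 still long.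

Barriers are counted from the starting form, as gas-phase electronic energy. The path from the start to the saddle point crosses a 3.0 kcal/mol barrier. The path began from a single initial conformer. For the barrier the guess stood at 8.0 kcal/mol, 5.0 kcal/mol too high. The second minimum sits 3.2 kcal/mol below the first. The guess for end minus start, -1.0 kcal/mol, lay 2.2 kcal/mol too high. The electronic energies hold no zero-point energy. Only this step of the cycle was computed. The geometry begins with the forming ring bond. C1-C4 is 2.10 Å at the saddle and 1.57 Å at the end. For C1-C4 in the transition state the forecast was 2.08 Å, 0.02 Å too short. The former alkene carbons follow. At the transition state C6-C4 stands at 1.41 Å; it is 1.36 Å at the start and 1.60 Å at the end. Ru3-C6 is 2.11 Å at the transition state and 1.94 Å at the end. Ru3-C4 is 2.28 Å in the transition state and 2.21 Å at the end. The benzylidene carbon stays on the metal throughout. At the start Ru3-C1 is 1.82 Å, at the transition state 1.86 Å, at the end 1.96 Å. Angles at the metal complete the account. The angle C1-Ru3-C6 is 112° at the start, 97° in the transition state and 88° at the end. The angle Cl5-Ru3-Cl2 moves from 165° at the start to 167° in the transition structure and to 174° at the end.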